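Notes on the two ways this ring can close. One molecule is `C[C:3]#[N+:9][CH2-:4]`: C3 carries a methyl group and has a triple bond to N9, while C4 is a bare methylene on the other side of N9. As drawn, N9 has the formal positive charge and C4 the formal negative one. The other molecule is `CS(=O)(=O)[C:1](C)=[CH2:8]`: C1 carries a methyl group and the methylsulfonyl group, and C8 is the unsubstituted methylene end of the double bond.

So the two ends of the three-atom unit are unlike, and the two ends of the double bond are unlike as well. That leaves two ways to pair the ends. One way is `C[C:3]#[N+:9][CH2-:4].CS(=O)(=O)[C:1](C)=[CH2:8]>>CS(=O)(=O)[C@@:1]1(C)[CH2:4][N:9]=[C:3](C)[CH2:8]1`. Here C3-C8 forms and C4-C1 forms, and the methyl-bearing C3 lands on the unsubstituted end. This is the substituted carbon at unsubstituted carbon path. The other way is `C[C:3]#[N+:9][CH2-:4].CS(=O)(=O)[C:1](C)=[CH2:8]>>CS(=O)(=O)[C@:1]1(C)[C:3](C)=[N:9][CH2:4][CH2:8]1`. Here C3-C1 forms and C4-C8 forms, and C3 lands on the carbon with the methyl and the sulfonyl group. This is the substituted carbon at substituted carbon path. On both, C1-C8 drops to a single bond. Either way a five-membered ring results, with a carbon-nitrogen double bond in it. In `CC1=NC[C@](C)(S(C)(=O)=O)C1` the sulfonyl-bearing ring carbon stands between two ring methylenes. In `CC1=NCC[C@]1(C)S(C)(=O)=O` it stands between one ring methylene and the carbon of that double bond.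

Now what one would expect from the structures alone. The forecaster reasoned that the three-atom molecule would act as donor and that the alkene would act as acceptor. It reasoned that the best vacant site of the alkene would be C8 at the far end from the sulfonyl group. The forecaster thought that the bent molecule would be most nucleophilic at C3. That pairing would put C3 onto C8 and C4 onto C1. The forecaster argued that C3 with its methyl should keep away from C1 because C1 would already be carrying two groups. The small methylene C4 should go onto C1 with less trouble. The forecaster expected that the substituted carbon at unsubstituted carbon path would have the lower barrier, and it guessed a size for the gap.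

Energies are given in electronic energy at ωB97M-V/def2-TZVP//B3LYP-D3(BJ)/def2-SVP in the gas phase and a barrier is counted from the separated molecules, unless something else is named. On the barriers themselves, the blind forecast that the substituted carbon at unsubstituted carbon path would have the lower barrier does not hold: the barrier in electronic energy above the separated molecules at ωB97M-V/def2-TZVP//B3LYP-D3(BJ)/def2-SVP in the gas phase on the substituted carbon at substituted carbon path, -3.2 kcal/mol, is lower than that on the substituted carbon at unsubstituted carbon path, -1.9 kcal/mol. The blind forecast of 3.0 kcal/mol for the gap by which the substituted carbon at unsubstituted carbon path would lie below the other, both barriers taken in electronic energy above the separated molecules at ωB97M-V/def2-TZVP//B3LYP-D3(BJ)/def2-SVP in the gas phase, came out 4.3 kcal/mol too large.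

Next, the saddle points, one path at a time. By bond order is meant the Wiberg bond order in the IAO basis, at B3LYP-D3(BJ)/def2-SVP. On the path that joins C3 to C8, C4-C1 at the transition state of the substituted carbon at unsubstituted carbon path, 2.73 Å, is longer than C3-C8, 2.38 Å. C3-C8 has covered 20% of the way to its product bond order at the transition state of the substituted carbon at unsubstituted carbon path, and C4-C1 has covered 13% of the way to its product bond order. Turning to the path that joins C3 to C1, C3-C1 at the transition state of the substituted carbon at substituted carbon path, 2.53 Å, is longer than C4-C8, 2.49 Å. C3-C1 has covered 14% of the way to its product bond order at the transition state of the substituted carbon at substituted carbon path, and C4-C8 has covered 20% of the way to its product bond order. As for position along the path, the transition state is early in both paths.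

Now the two paths side by side. The substituted carbon at substituted carbon path is favoured over the substituted carbon at unsubstituted carbon path, of the paths computed. In numbers, the barrier in electronic energy above the separated molecules at ωB97M-V/def2-TZVP//B3LYP-D3(BJ)/def2-SVP in the gas phase of the substituted carbon at unsubstituted carbon path lies 1.3 kcal/mol above that of the substituted carbon at substituted carbon path.

Then the products, for the whole reaction. The reaction energy in electronic energy between the separate, relaxed molecules of the two sides at ωB97M-V/def2-TZVP//B3LYP-D3(BJ)/def2-SVP in the gas phase on the substituted carbon at substituted carbon path, -80.1 kcal/mol, and that on the substituted carbon at unsubstituted carbon path, -81.1 kcal/mol, are about the same. One more look at the barriers: the barrier in electronic energy above the separated molecules at B3LYP-D3(BJ)/def2-SVP in the gas phase on the substituted carbon at unsubstituted carbon path, -7.0 kcal/mol, is higher than that on the substituted carbon at substituted carbon path, -9.0 kcal/mol.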